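`C/[CH:5]=[N+:7](/C)[O-:3].O=C1OC[CH:2]=[CH:6]1>>C[C@H:5]1[N:7](C)[O:3][C@@H:6]2C(=O)OC[C@H:2]12`

`CC(=O)/[CH:5]=[N+:7](/C)[O-:3].O=C1OC[CH:2]=[CH:6]1>>CC(=O)[C@@H:5]1[N:7](C)[O:3][C@H:6]2C(=O)OC[C@@H:2]12`

As drawn, from left to right, either reaction is a 1,3-dipolar cycloaddition of a nitrone to an alkene.

The single change between the two structures is the group on C5, an atom that takes up a new bond: the methyl member carries a methyl group there, the acetyl member an acetyl group, joined to C5 through its carbonyl carbon. Everything else in the two drawings is identical. Each nitrone is an open-chain molecule whose dipole spans three atoms, C5, N7 and O3. C5 is doubly bonded to N7 and also holds one hydrogen; N7 bears a positive formal charge and a methyl group; O3 bears a negative formal charge. The alkene partner in both reactions is an unsaturated lactone, a five-membered ring made up of the ring oxygen, a carbonyl carbon, a methylene carbon, C2 and C6. C6 is bonded to the carbonyl carbon, C2 to the methylene carbon. Two bonds form, C5-C2 and O3-C6. C5-N7 drops to a single bond, and C2-C6 drops to a single bond. Each product is neutral: an isoxazolidine ring of O3, N7, C5, C2 and C6, fused to the lactone along C2-C6.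

No structure is optimised anew in the solvent model: the geometries are the gas-phase ones; a gap is called only where it is larger than 1.0 kcal/mol; the kind of energy and the level stay the same throughout: electronic energy, at B3LYP-D3(BJ)/def2-SVP; for either member a barrier is the height above the separated molecules.

For the methyl member the barrier in the gas phase is 8.3 kcal/mol, for the acetyl member it is 9.2 kcal/mol; at 0.9 kcal/mol apart the two are too close to call.

The methyl member's barrier stands at 10.6 kcal/mol and the acetyl member's at 11.8 kcal/mol in a conductor-like polarizable continuum model of acetonitrile; the gap is 1.2 kcal/mol, and the lower barrier is the methyl member's.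

With the change of medium the methyl member's barrier moves by +2.3 kcal/mol and the acetyl member's by +2.6 kcal/mol: the gap (the acetyl member's barrier less the methyl member's) goes from +0.9 kcal/mol to +1.2 kcal/mol and so moves by 0.3 kcal/mol.

Among 348 counted pairs that 443 reactions of the class form, a single barrier moves by a median of 3.1 kcal/mol, the gap of a pair by a median of 0.5 kcal/mol, signs left aside; eight of ten gaps stay within 1.0 kcal/mol; 252 of the pairs have a gap that is called in the gas phase: in the conductor-like model of acetonitrile the order is kept in 222 of these, turned round in 2 and too close to call in 28; this pair is one of those counted.

As for a further pair of this class, the gap in the conductor-like model of acetonitrile is usually found within 1.0 kcal/mol of the gap in the gas phase; a barrier by itself moves by 3.1 kcal/mol in the median, at least twice as far as a gap (0.5 kcal/mol); these numbers leave aside how near the continuum model comes to the truth.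

With 0.3 kcal/mol, the move of this pair's gap lies within the allowance of 1.0 kcal/mol; and an order that cannot be called in the gas phase is called in the conductor-like model of acetonitrile: the lower barrier is the methyl member's.

How often such an estimate holds was counted on some computed cases of the class; for further cases it may hold less often.

Outside that comparison, on the same geometries, the more reliable ωB97M-V/def2-TZVP gives gas-phase barriers of 15.6 kcal/mol for the methyl member and 14.3 kcal/mol for the acetyl member. By those values the acetyl member has the lower barrier. In acetonitrile, by the same solvent shifts as above, they become 17.9 kcal/mol for the methyl member and 16.9 kcal/mol for the acetyl member, so there the two barriers are too close to rank.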